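A forecaster's first thought on seeing the structures would be a question: what can a methyl radical do to this ring? The step as drawn is `c1c(-c2ccccc2)ccc(c1)Cn1cncc1CNc1cc([c:2]([cH:9][cH:3]1)OC)-c1ccccc1.[CH3:4]>>c1c(cccc1)C1[C:2]([C@@H:9]([CH:3]=C(C=1)NCc1cncn1Cc1ccc(-c2ccccc2)cc1)[CH3:4])OC`.

The change drawn is an addition of a small carbon radical to a carbon of a six-membered aromatic ring.

C9 bears a hydrogen and has C2 and C3 as its ring neighbours. C2 carries the methoxy group. The C9-C4 bond forms, and no bond breaks.

What barrier would the structures alone suggest? The forecaster pictured a ring radical with the unpaired electron spread over C2, C3 and the carbon para to C9. It reasoned that C9 should be easy to reach with only a hydrogen on it. The forecaster expected some stabilisation from the methoxy oxygen on C2. It judged that the amino and phenyl groups would give the radical little direct help. The forecaster thought that the methyl radical would gain little from an electron-rich ring. The barrier was therefore expected to come close to that of methyl addition to the bare ring, perhaps a little below it.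

How long should the forming bond be at the transition state? The forecaster reasoned that an exothermic step should have an early transition state. It expected C9-C4 to be long there, a little above the distance it assumed for such additions. The substituents were expected to shift that distance only slightly.

Now the energy. Gas-phase electronic energy is meant, measured from the separate molecules. Both energies and geometries were computed with OrbMol v2, a neural network potential.

The climb comes out as an 8.4 kcal/mol barrier. The blind forecast of 7.5 kcal/mol for the barrier turned out 0.9 kcal/mol too low. The barrier is that of a single starting conformer.

The step as a whole carries a reaction energy that comes to -17.3 kcal/mol between the separate, relaxed molecules of both sides.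

What of the ring bonds at the attacked carbon? The calculation assigns a C2-C9 distance of 1.38 Å at the reactant end of the path, a C2-C9 distance of 1.41 Å at the saddle point and a C2-C9 distance of 1.50 Å at the end of the path. On the other side of C9, the structures show C9-C3 measuring 1.39 Å at the start of the path, a C9-C3 distance of 1.42 Å in the transition structure and a C9-C3 distance of 1.50 Å at the product end.

That leaves the new bond. The optimised structures have a C9-C4 length of 1.55 Å at the path's end and a C9-C4 distance of 2.18 Å in the transition structure. The forecast of 2.32 Å for C9-C4 turned out 0.14 Å too long. The potential was trained to match ωB97M-V in def2-TZVPD. The energy of the separated reactants was raised by four tenths of a kcal/mol, a shift fitted to DFT on similar steps.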